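At first sight the forecaster pictured a bridged cage with an azo bridge across a six-membered ring. The step as drawn is `C[C@@:8]12C[C@H](C(=O)C(F)(F)F)[C@@H:1]([CH:9]=[N:3]1)[N:6]=[N:2]2>>C[C:8]1=[N:3][CH:9]=[CH:1][C@@H](C(=O)C(F)(F)F)C1.[N:6]#[N:2]`. As drawn, from left to right, this step is a retro-Diels-Alder loss of dinitrogen from the bicyclic adduct of an azine and an alkene.

On the left, N6 is bonded to C1 and N2 is bonded to C8, and a double bond joins N2 and N6. C8 also carries a methyl group and N3. The ring runs from C8 through a methylene to the carbon bearing the trifluoroacetyl group, then on to C1, C9 and N3. On the right stand a six-membered ring with no bridge and free dinitrogen. Two bonds break, C8-N2 and N6-C1. N2-N6 rises to a triple bond, C8-N3 rises to a double bond, C1-C9 rises to a double bond, and C9-N3 drops to a single bond.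

The forecaster reasoned that dinitrogen should be an exceptionally stable fragment to lose. It reasoned that the ring should gain conjugation between its new double bond and its imine. The forecaster concluded that the driving force should be large. The transition state should therefore be early and sit toward the reactant side. The forecaster assumed that losing nitrogen from a cage like this should take thermal input. It reasoned that the developing double bond and imine should lower the cost against a saturated cage. From that the forecaster inferred a figure for the barrier.

The forecaster expected the two breaking bonds to stretch unequally. It reasoned that the methyl group and the lone pair on N3 should support C8 as C8-N2 lengthened. The growing imine character should help as well. C8-N2 should therefore lead and be the longer bond at the transition state. The forecaster judged that C1 should get less help from its aza-allylic position and its neighbour with the trifluoroacetyl group. N6-C1 should lag somewhat. The forecaster inferred one length for each bond from this.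

Now the calculation. What follows is free energy (harmonic, 1 atm) at ωB97M-V/def2-TZVP on geometries from B3LYP-D3(BJ)/def2-SVP in the gas phase wherever nothing else is named, with each barrier counted from the reactant at its lowest located minimum. The balance between the cage and the two products comes to a -52.6 kcal/mol reaction energy in free energy (harmonic, 1 atm) between the separate, relaxed molecules of the two sides at ωB97M-V/def2-TZVP//B3LYP-D3(BJ)/def2-SVP in the gas phase. How high is the climb to the saddle point? The barrier in free energy (harmonic, 1 atm) above the reactant at its lowest located minimum in the gas phase, always with the saddle point and the minima on both sides as optimised at B3LYP-D3(BJ)/def2-SVP, comes to 4.7 kcal/mol at B3LYP-D3(BJ)/def2-SVP, 8.0 kcal/mol at PBE0-D3(BJ)/def2-SVP, 9.3 kcal/mol at ωB97X-D/def2-SVP, 8.3 kcal/mol at ωB97X-D/def2-TZVP and 8.1 kcal/mol at ωB97M-V/def2-TZVP. The blind forecast of 28.0 kcal/mol for the barrier in free energy (harmonic, 1 atm) above the reactant at its lowest located minimum at ωB97M-V/def2-TZVP//B3LYP-D3(BJ)/def2-SVP in the gas phase came out 19.9 kcal/mol too high.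

Next comes the path itself. Along the path the bonds change in one stage. The saddle point has a single imaginary frequency of 501i cm-1. Its motion divides between the two bonds of the bridge: C8-N2 makes up 44% of the stretching of the two breaking bonds in the imaginary mode, and N6-C1 makes up 56% of the stretching of the two breaking bonds in the imaginary mode.

Take the bond at the carbon with the methyl group. The optimised structures have a C8-N2 distance of 1.52 Å at the reactant end of the path and a C8-N2 distance of 1.79 Å at the transition state. The forecast of 2.15 Å for C8-N2 came out 0.36 Å too long. At the other end of the bridge the path starts from an N6-C1 distance of 1.51 Å at the reactant end of the path and reaches an N6-C1 distance of 1.84 Å at the transition state. The forecast of 2.05 Å for N6-C1 came out 0.21 Å too long. Set side by side at the saddle point, N6-C1 at the transition state, 1.84 Å, is longer than C8-N2, 1.79 Å.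

Bond orders come next, and by bond order is meant the Wiberg bond order in the IAO basis, by charge the IAO charge, at B3LYP-D3(BJ)/def2-SVP. For the pair that breaks, the bond order of C8-N2 at the transition state, 0.58, and that of N6-C1, 0.58, are about the same. The bonds on their way to a new multiple bond show a bond order of 1.24 for C8-N3 at the transition state, a bond order of 1.24 for C1-C9 and a bond order of 2.32 for N2-N6. The old imine link of the cage shows a bond order of 1.60 for C9-N3.

How far has each breaking bond come? C8-N2 has made 36% of its change in bond order, and N6-C1 has made 38% of its change in bond order. Taking the pair as one, on average the two breaking bonds stand at 37% of their change in bond order. For the two ends of the bridge, N6-C1 and C8-N2 are about equally far along at the transition state. As for the position of the saddle point on the path, the blind forecast that the transition state would be early holds: the transition state is early.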